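`C[c:2]1[cH:8][cH:4]c(=O)o[cH:6]1.c1coc([C:1]#[CH:7])n1>>C[C:2]1=[CH:8][C@H:4]2C(=O)O[C@@H:6]1[CH:7]=[C:1]2c1ncco1`

`C[c:2]1[cH:8][cH:4]c(=O)o[cH:6]1.FC(F)(F)[C:1]#[CH:7]>>C[C:2]1=[CH:8][C@@H:4]2C(=O)O[C@H:6]1[CH:7]=[C:1]2C(F)(F)F`

The pair shown is made of two reactions of a single class: each time, from left to right as drawn, a Diels-Alder reaction of a 2-pyrone with an alkyne.

The single change between the two: the oxazol-2-yl member has an oxazol-2-yl group on C1, and the trifluoromethyl member has a trifluoromethyl group there. Everything else in the drawings is shared, apart from how the product's stereocentres are written.

Left-hand side, in each member: two separate molecules. One is the pyrone `C[c:2]1[cH:8][cH:4]c(=O)o[cH:6]1`, the same in both members, with its methyl group on C2. The other is a terminal alkyne, `[CH:7]#[C:1]c1ncco1` in the oxazol-2-yl member and `[CH:7]#[C:1]C(F)(F)F` in the trifluoromethyl member. Its carbons are C1, which bears the group, and C7, which bears hydrogen.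

Right-hand side: one molecule, a bridged bicyclic lactone with C4 and C6 as bridgeheads, `CC1=C[C@H]2C(=O)O[C@@H]1C=C2c1ncco1` and `CC1=C[C@@H]2C(=O)O[C@H]1C=C2C(F)(F)F` respectively.

Bond changes, the same for both members. Two new bonds form: C4-C1 and C6-C7. Writing the pyrone with double bonds at C4-C8 and C2-C6, each of these drops to a single bond. C8-C2 rises to a double bond. C1-C7, triple on the left, drops to a double bond.

Note where the group sits: directly on C1, on both sides, so on an atom whose bonds change. On the left it is at the substituted end of the alkyne. On the right its carbon neighbour C1 is bonded to bridgehead C4 and double-bonded to C7.

The level B3LYP-D3(BJ)/def2-SVP and the gas phase are common to the four reaction energies; a difference of 1.0 kcal/mol or less is too close to call; above that, the lower reaction energy is the more negative or less positive one; structures are not part of the comparison: reactants and products are those of B3LYP-D3(BJ)/def2-SVP, and so are the harmonic frequencies; one definition serves both members: right-hand side less left-hand side, taken between the separate, relaxed molecules of the two sides; zero-point correction means adding, for each molecule, the energy that its harmonic vibrations keep at absolute zero.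

The oxazol-2-yl member's reaction energy in electronic energy amounts to -44.6 kcal/mol, the trifluoromethyl member's to -45.9 kcal/mol, so that the trifluoromethyl member lies 1.3 kcal/mol lower.

The oxazol-2-yl member has a reaction energy of -40.3 kcal/mol in the zero-point-corrected energy, the trifluoromethyl member one of -41.6 kcal/mol; the two differ by 1.3 kcal/mol, with the trifluoromethyl member the lower.

Subtracting the oxazol-2-yl member's reaction energy from the trifluoromethyl member's gives the energy of a formal exchange: the trifluoromethyl member's reaction forwards, the oxazol-2-yl member's backwards.

From electronic energy to the zero-point-corrected energy, +4.3 kcal/mol is the shift of the oxazol-2-yl member's reaction energy and +4.3 kcal/mol that of the trifluoromethyl member's: the difference stays at -1.3 kcal/mol, the same to the tenth.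

In this class, where 550 pairs of 320 reactions are counted, by size, reaction energies shift by 4.2 kcal/mol in the median and differences change by 0.2 kcal/mol; eight in ten differences change by no more than 0.6 kcal/mol; for the 430 pairs that can be ranked in electronic energy, the ranking in the zero-point-corrected energy is the same in 407, reversed in none and too close to call in 23; this pair is one of the pairs counted for the class.

If a further pair from the class is to be judged, carry the difference in electronic energy over unchanged; eight times out of ten the difference in the zero-point-corrected energy lies within 0.6 kcal/mol of that; of the 430 ranked pairs the ranking survives in 407; single reaction energies are shifted at least twice as much, 4.2 kcal/mol against 0.2 kcal/mol in the median; agreement between the two settings is counted; the accuracy of the harmonic treatment is a separate matter.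

In this pair the difference is the same to the tenth at both settings, within the rule's 0.6 kcal/mol; in electronic energy as in the zero-point-corrected energy, the lower reaction energy belongs to the trifluoromethyl member.

How often such an estimate holds was counted on some computed cases of the class; for further cases it may hold less often.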